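`Cl[C:4]([CH:8]=[C:9]=[O:3])=[O:6].C[C:1](c1ccccc1F)=[O:7]`

O6-C1 and C9-O7 are the bonds to look for in the reaction as drawn: `Cl[C:4]([CH:8]=[C:9]=[O:3])=[O:6].C[C:1](c1ccccc1F)=[O:7]>>C[C@@:1]1(c2ccccc2F)[O:6][C:4](Cl)=[CH:8][C:9](=[O:3])[O:7]1`.

The step drawn here, read from left to right, is a [4+2] cycloaddition of an alpha-oxoketene with a carbonyl compound to a 1,3-dioxin-4-one.

What are the two molecules on the left? `Cl[C:4]([CH:8]=[C:9]=[O:3])=[O:6]` is a ketene: C8 is double-bonded to C9, and C9 to O3. C8 also carries one hydrogen and the acid chloride carbon C4, which bears chlorine and the doubly bonded O6. The partner, `C[C:1](c1ccccc1F)=[O:7]`, is a ketone. Its carbonyl carbon C1, double-bonded to O7, bears a methyl group and a phenyl ring with fluorine on the ring carbon next to the point of attachment.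

What stands on the right? `C[C@@:1]1(c2ccccc2F)[O:6][C:4](Cl)=[CH:8][C:9](=[O:3])[O:7]1` is a single molecule, built on a six-membered ring that runs C1, O6, C4, C8, C9, O7 and back to C1.

Which bonds are new, and which are gone? Two bonds form: O6-C1 joins the acid chloride oxygen to the ketone carbon, and C9-O7 joins the ketene carbon to the ketone oxygen. No link between two atoms is lost outright; what goes are double bonds. O6-C4 drops to a single bond, as do C8-C9 and C1-O7. C4-C8 rises to a double bond.

What sits at the reacting atoms on the product side? C1 carries four different groups, the methyl group, the fluorinated phenyl ring, O6 and O7, and the drawing gives it a defined configuration. C4 bears chlorine on the ring double bond, and C8 bears its one hydrogen. C9 is a ring carbonyl carbon, doubly bonded to O3 and singly bonded to O7.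

Both levels are run on one set of geometries, from B3LYP-D3(BJ)/def2-SVP; electronic energies in the gas phase are used throughout; by reaction energy is meant the difference between the separate, relaxed molecules of the two sides.

At B3LYP-D3(BJ)/def2-SVP this step's reaction energy is -16.3 kcal/mol; at B3LYP-D3(BJ)/def2-TZVP it is -10.0 kcal/mol; the shift is +6.3 kcal/mol.

Among the 473 steps counted for this class, shifts run from +6.4 kcal/mol to +9.2 kcal/mol in eight cases of ten, with a median of +7.6 kcal/mol; this step is among those counted and lies under that span.

As to a further step of the class, the class's rule gives that step's reaction energy at B3LYP-D3(BJ)/def2-TZVP as the one at B3LYP-D3(BJ)/def2-SVP plus 7.6 kcal/mol; 1.6 kcal/mol is the margin (how far that span reaches from its median); such a margin covers the move from one level to the other and says nothing of the error left at the second.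

Worked on this step, -16.3 kcal/mol plus 7.6 kcal/mol makes -8.7 kcal/mol; the calculation at B3LYP-D3(BJ)/def2-TZVP has -10.0 kcal/mol, a gap of 1.3 kcal/mol, inside the margin; a step beyond the span's end nearer the median can still lie inside the margin, which is the span's longer side. B3LYP-D3(BJ)/def2-TZVP puts this step's reaction energy too high: on the same geometries ωB97M-V/def2-TZVP gives -18.1 kcal/mol.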